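Student: What has to happen to the bonds in `CCC[C:3]1=[CH:4]CCC[C@H:1]1[N:2]=[N+:8]=[N-:7]>>CCC[C:3]1=[CH:1]CCC[C@@H:4]1[N:7]=[N+:8]=[N-:2]`?

Tutor: One bond has to be made, N7-C4, and one has to be broken, N2-C1. As drawn, from left to right, this step is a [3,3]-sigmatropic shift of an allylic azide (Winstein rearrangement). The two sides of this step are mirror images of one molecule, which a drawing without stereo marks does not show: the step is degenerate.

Let us read the left-hand molecule atom by atom. It is a cyclohexene, a six-membered ring with its carbon-carbon double bond between C3 and C4. C3 carries a propyl chain and no hydrogen, and C4 carries one hydrogen. C1 is the ring neighbour of C3; it carries one hydrogen and the azide group, attached through N2. N2 is bonded to N8, the central nitrogen with the formal positive charge, and N7 stands at the free terminus with the formal negative charge. Three methylene groups link C4 to C1 on the other side of the ring.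

On the right-hand side, C1-C3 rises to a double bond and C3-C4 drops to a single bond. C4 now holds the azide group through N7, and N2 stands at the free terminus with the formal negative charge. The stereo mark stands on C1 on the left and on C4 on the right.

No structure was relaxed in a solvent model: each such model acts on the gas-phase geometries as they are; as its zero a barrier has the reactant at its lowest located minimum; every barrier here is an electronic energy at B3LYP-D3(BJ)/def2-SVP. For this step the calculation gives a barrier of 23.3 kcal/mol in the gas phase and of 20.7 kcal/mol in a conductor-like polarizable continuum model of acetonitrile, a shift of -2.6 kcal/mol with the change of medium. Across the 140 steps counted in this class, the shift of the barrier has -1.7 kcal/mol as its median and -2.6 kcal/mol to -0.7 kcal/mol as the span of eight in ten; this step is not one of the counted; it lies at the lower edge of that span; like most steps that carry a note of their own, this step was left out of the count. Where a further step of this class comes in, to get the barrier in the conductor-like model of acetonitrile, take 1.7 kcal/mol off the one in the gas phase, the margin being 1.0 kcal/mol, the span's greatest distance from the median; such a margin leaves the continuum model's own error aside; with 1.0 kcal/mol of margin on 1.7 kcal/mol, eight cases of ten share the sign of the shift, while its size runs from -2.6 kcal/mol to -0.7 kcal/mol. On the present step 23.3 kcal/mol less 1.7 kcal/mol comes out at 21.6 kcal/mol; the barrier computed in the conductor-like model of acetonitrile is 20.7 kcal/mol; the two lie 0.9 kcal/mol apart, inside the margin; had nothing been taken off, 2.6 kcal/mol would lie between the two.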